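Start with what sits around the reacting atoms in the step as drawn, `N#C[C:7](=[CH2:1])[CH-:8][N+:5]#[C:9]c1ccccc1F>>N#C[C:7]1=[CH:8][N:5]=[C:9](c2ccccc2F)[CH2:1]1`. The step drawn here, read from left to right, is a 1,5-electrocyclisation of a C-vinyl nitrile ylide. C9 carries an ortho-fluorophenyl group and no hydrogen, and it is triply bonded to N5. The fluorine stands on the aryl ring carbon next to the one bonded to C9. N5 bears the formal plus charge and is joined to C8, which bears one hydrogen and the formal minus charge. C8 is joined to C7, which carries the cyano group and is doubly bonded to C1, a methylene end with two hydrogens. The reactant is an open chain of these five atoms, charged at two neighbouring sites and neutral overall. The product is a neutral ring compound. Its ring has five members, one of them nitrogen. On the product side C9-C1 is the new bond, and it joins the two ends of the chain. C7-C1 drops to a single bond, and C8-C7 rises to a double bond. C9-N5, triple in the reactant, is a double bond in the product. C9 now has three neighbours: the aryl ring carbon, N5 and C1. No bond breaks outright. The formal charges on C8 and N5 are absent from the product. Each reaction energy is taken between the reactant and the product, each at its lowest located minimum; all energies are electronic energies in the gas phase; one set of geometries, optimised at B3LYP-D3(BJ)/def2-SVP, serves both levels. This step's reaction energy is -47.1 kcal/mol at B3LYP-D3(BJ)/def2-SVP and -53.7 kcal/mol at ωB97M-V/def2-TZVP; the shift is -6.6 kcal/mol. Within the class, over 145 counted steps, shifts run from -9.8 kcal/mol to -7.4 kcal/mol in eight cases of ten, with a median of -8.9 kcal/mol; this step, one of those counted, lies over that span. Given a further step of the class, take 8.9 kcal/mol off its reaction energy at B3LYP-D3(BJ)/def2-SVP to estimate the one at ωB97M-V/def2-TZVP, usually to within 1.5 kcal/mol, that span's farthest reach from its median; that margin is on the change of level alone. On this step: -47.1 kcal/mol less 8.9 kcal/mol gives -56.0 kcal/mol; the calculation at ωB97M-V/def2-TZVP has -53.7 kcal/mol, a gap of 2.3 kcal/mol, outside the margin; taken over unchanged, the value at B3LYP-D3(BJ)/def2-SVP would lie 6.6 kcal/mol from the one at ωB97M-V/def2-TZVP.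

How often such an estimate holds was counted on some computed cases of the class; for further cases it may hold less often.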